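`Fc1c(F)c(F)c([C@@H:9]([CH3:5])[O:3][CH:4]=[O:1])c(F)c1F`

C9 carries a pentafluorophenyl ring, a methyl group and the oxygen O3 of a formate ester. The methyl carbon is C5, and one of its hydrogens is H5. O3 is joined to the formyl carbon C4, and C4 bears the carbonyl oxygen O1. The reaction as drawn is `Fc1c(F)c(F)c([C@@H:9]([CH3:5])[O:3][CH:4]=[O:1])c(F)c1F>>Fc1c(F)c(F)c([CH:9]=[CH2:5])c(F)c1F.[O:3]=[CH:4][OH:1]`.

The step drawn here, read from left to right, is an ester pyrolysis (syn elimination of an acid from a carboxylic or carbonic ester).

H5 moves from C5 to O1, so H5-O1 forms and H5-C5 breaks. C9-O3 breaks in the same step. C5-C9 rises to a double bond, O3-C4 rises to a double bond, and C4-O1 drops to a single bond. At the transition state the reacting atoms form a ring of six atoms.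

The forecaster reasoned that breaking a strong carbon-oxygen bond and a carbon-hydrogen bond in one pass would carry a price, because only an oxygen-hydrogen bond and a pi bond would form; it mistook that oxygen-hydrogen bond, which is stronger than either bond that breaks, for a weaker one. It reasoned that the fluorinated ring on C9 would raise the energy of any positive charge building there. It expected one cyclic saddle with no intermediate on the way. The forecaster judged that this saddle would be central. It concluded that C9-O3 would move ahead of H5-O1, since the stretching of that bond should come before the hydrogen was fully captured.

Barriers are counted from the minimum at the reactant end of the path; unless something else is named they are given in electronic energy, in the gas phase, at B3LYP-D3(BJ)/def2-SVP. Likewise, by bond order is meant the Wiberg bond order in the IAO basis.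

Watch H5, O1 and C9: at 5% of the stretch of the path in which the bonds change the electronic energy at B3LYP-D3(BJ)/def2-SVP in the gas phase is 17.1 kcal/mol above the minimum at the reactant end of the path, with H5-O1 at 1.93 Å (bond order 0.03), H5-C5 at 1.09 Å (0.90), C9-O3 at 1.65 Å (0.79).

Where does the saddle lie on this stretch? The transition state lies at 63% of the stretch of the path in which the bonds change. The blind forecast that the transition state would be central holds: the three forming and breaking bonds have made 50% of their change in bond order at the transition state, on average: by that measure (under 40% early, over 60% late) it is central; where it lies on the way, in per cent of the stretch, is another measure.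

How high is that saddle? One answer is a barrier in electronic energy above the minimum at the reactant end of the path at ωB97M-V/def2-TZVP//B3LYP-D3(BJ)/def2-SVP in the gas phase that comes to 48.2 kcal/mol. Beside it stands a barrier in electronic energy above the minimum at the reactant end of the path at B3LYP-D3(BJ)/def2-SVP in the gas phase that comes to 42.2 kcal/mol. The blind forecast of 45.0 kcal/mol for the barrier in electronic energy above the minimum at the reactant end of the path at B3LYP-D3(BJ)/def2-SVP in the gas phase lies 2.8 kcal/mol over the calculated value.

The blind forecast that the path would run in one stage holds: the path runs in one stage. For the saddle itself, at the transition state, H5-O1 is less advanced than C9-O3. As to the sequence, the blind forecast that C9-O3 would change before H5-O1 along the path has the numbers leaning in its favour: they put C9-O3 ahead, though not by enough on every measure for a firm call.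

Next comes the same set of atoms, H5, O1 and C9: at 99% of the stretch of the path in which the bonds change the electronic energy at B3LYP-D3(BJ)/def2-SVP in the gas phase is 20.6 kcal/mol above the minimum at the reactant end of the path, with H5-O1 at 0.99 Å (bond order 0.76), H5-C5 at 1.82 Å (0.07), C9-O3 at 2.34 Å (0.04).

At 99% of that stretch the path is not yet at its end: the energy there lies 12.1 kcal/mol above the minimum at the product end of the path. The step comes with an 8.5 kcal/mol reaction energy in electronic energy between the minima at the two ends of the path at B3LYP-D3(BJ)/def2-SVP in the gas phase.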